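How far does the barrier of this step shift from one level of theory to another?

Start with the bonds in `[CH2:1]=[CH:2][CH:9]=[CH2:8].c1cc(C[CH:6]=[O:7])ccn1>>c1cc(C[C@@H:6]2[CH2:1][CH:2]=[CH:9][CH2:8][O:7]2)ccn1`: C1-C6 and C8-O7 are the two bonds to be made, joining the end carbons of the diene to the carbon and the oxygen of the carbonyl group. Meanwhile C6-O7 drops to a single bond, C1-C2 drops to a single bond, C9-C8 drops to a single bond, and C2-C9 rises to a double bond. C6 also carries the methylene group that links it to the pyridine ring.

The step drawn here, read from left to right, is a hetero-Diels-Alder reaction of a diene with a heterodienophile.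

The saddle point and the minima on both sides were optimised at B3LYP-D3(BJ)/def2-SVP, and at the saddle point the reacting atoms form a ring of six atoms, exo. Every other level here is a single point on those structures. So there are two questions to ask. How high is the barrier on these structures at their own level? And what does each other level give for the barrier and the reaction energy?

Energies are given in electronic energy at B3LYP-D3(BJ)/def2-SVP in the gas phase and a barrier is counted from the separated molecules, unless something else is named. For the step as drawn, the calculation finds a barrier of 18.5 kcal/mol in electronic energy above the separated molecules at B3LYP-D3(BJ)/def2-SVP in the gas phase. Beside it stands a -28.7 kcal/mol reaction energy in electronic energy between the separate, relaxed molecules of the two sides at B3LYP-D3(BJ)/def2-SVP in the gas phase.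

Begin the single points with the dispersion term. Here we have a barrier of 27.6 kcal/mol in electronic energy above the separated molecules at B3LYP/def2-SVP//B3LYP-D3(BJ)/def2-SVP in the gas phase. The step then carries a -21.8 kcal/mol reaction energy in electronic energy between the separate, relaxed molecules of the two sides at B3LYP/def2-SVP//B3LYP-D3(BJ)/def2-SVP in the gas phase. At B3LYP-D3(BJ)/def2-SVP, in electronic energy, the D3(BJ) dispersion term lowers the barrier, counted from the separated molecules, by 9.1 kcal/mol.

Now take a second functional on the same basis set. On the same geometries there now stands a barrier of 16.6 kcal/mol in electronic energy above the separated molecules at PBE0-D3(BJ)/def2-SVP//B3LYP-D3(BJ)/def2-SVP in the gas phase. With it comes a -37.3 kcal/mol reaction energy in electronic energy between the separate, relaxed molecules of the two sides at PBE0-D3(BJ)/def2-SVP//B3LYP-D3(BJ)/def2-SVP in the gas phase. Going from B3LYP-D3(BJ)/def2-SVP to PBE0-D3(BJ)/def2-SVP//B3LYP-D3(BJ)/def2-SVP, in electronic energy in the gas phase, lowers the barrier, counted from the separated molecules, by 1.9 kcal/mol.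

Keep that functional and change the basis set. Here the calculation arrives at a barrier of 19.3 kcal/mol in electronic energy above the separated molecules at PBE0-D3(BJ)/def2-TZVP//B3LYP-D3(BJ)/def2-SVP in the gas phase. The whole step comes to a -31.9 kcal/mol reaction energy in electronic energy between the separate, relaxed molecules of the two sides at PBE0-D3(BJ)/def2-TZVP//B3LYP-D3(BJ)/def2-SVP in the gas phase. Going from B3LYP-D3(BJ)/def2-SVP to PBE0-D3(BJ)/def2-TZVP//B3LYP-D3(BJ)/def2-SVP, in electronic energy in the gas phase, moves the barrier, counted from the separated molecules, by 0.8 kcal/mol: the two values count as about the same.

One further functional remains on that basis set. On those geometries the answer is a barrier of 25.3 kcal/mol in electronic energy above the separated molecules at ωB97X-D/def2-TZVP//B3LYP-D3(BJ)/def2-SVP in the gas phase. For the whole step there is a -27.8 kcal/mol reaction energy in electronic energy between the separate, relaxed molecules of the two sides at ωB97X-D/def2-TZVP//B3LYP-D3(BJ)/def2-SVP in the gas phase. Going from B3LYP-D3(BJ)/def2-SVP to ωB97X-D/def2-TZVP//B3LYP-D3(BJ)/def2-SVP, in electronic energy in the gas phase, raises the barrier, counted from the separated molecules, by 6.8 kcal/mol.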